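The drawing is `c1cncc([C:4]2=[CH:1][CH2:3]O[CH2:6]2)c1>>c1cncc(-[c:4]2[cH:1][cH:3]o[cH:6]2)c1.[H][H]`. On the left, C3 and C6 are both methylene carbons of the ring, and each is bonded to the ring oxygen, one on each side of it. C4 carries a pyridine ring, attached through the pyridine carbon that stands one atom removed from the ring nitrogen. C1 bears one hydrogen and no other substituent, and C4 and C1 are the two alkene carbons of the reactant. As drawn, from left to right, this step is a loss of dihydrogen from a five-membered ring (a 1,4-elimination across the ring).

The reactant is a dihydrofuran with a pyridyl substituent on one alkene carbon: a ring of five atoms, four carbons and one oxygen. Going round that ring from the oxygen, the atoms run C3, C1, C4, C6 and back to the oxygen. C6 therefore has as its neighbour the carbon with the pyridine ring, and C3 has as its neighbour the carbon with the single hydrogen. Each methylene group gives up one hydrogen: the C3-H3 bond breaks, the H6-C6 bond breaks, and the new H6-H3 bond forms, and that bond is the dihydrogen molecule on the right. The other hydrogen on each of those two carbons stays where it is drawn. The pyridine ring and the two carbon-oxygen bonds of the ring are drawn the same on both sides. In the five-membered ring, C6-C4 rises to a double bond, C1-C3 rises to a double bond and C4-C1 drops to a single bond; the new ring is a furan with the pyridine ring on C4, and C3 and C6 each bear one hydrogen.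

On geometries from B3LYP-D3(BJ)/def2-SVP throughout: electronic energies in the gas phase, with barriers from the reactant at its lowest located minimum. This step's barrier reads 51.4 kcal/mol at B3LYP-D3(BJ)/def2-SVP and 54.1 kcal/mol at ωB97M-V/def2-TZVP, a move by +2.7 kcal/mol. In its class, 149 steps computed alike, the same change comes to +2.8 kcal/mol in the median and to between +2.2 kcal/mol and +3.6 kcal/mol in eight of ten: this step lies inside that span. The barrier at B3LYP-D3(BJ)/def2-SVP with the class's median added came within 0.8 kcal/mol of the barrier at ωB97M-V/def2-TZVP in eight of ten or more of these steps: allow for as much on a next step of the class. Tried on this step: 54.2 kcal/mol expected, 54.1 kcal/mol found at ωB97M-V/def2-TZVP: off by 0.1 kcal/mol, inside the allowance.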